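What sits on the reacting atoms, before any energy is asked for? The drawing is `[BH3-:1][NH3+:4].C[C:8](c1cc(F)cc(F)c1)=[O:6]>>[BH2:1][NH2:4].C[C@@H:8](c1cc(F)cc(F)c1)[OH:6]`. B1 bears H1 and a formal negative charge; it is bonded to N4, which bears H4 and a formal positive charge. C8 is double-bonded to O6 and carries a methyl group and a ring with two fluorine atoms. The step drawn here, read from left to right, is a transfer of two hydrogens from an amine borane to a carbonyl group. H1-C8 and H4-O6 form, B1-H1 and H4-N4 break, and C8-O6 drops to a single bond.

What could be foreseen from this alone? The forecaster reasoned that the fluorines should make C8 more electrophilic. It reasoned that the transfer of H1 should be the more demanding part of the event, so the fluorines should lower the barrier somewhat against a ketone without them. The transfer of H4 to O6 was expected to suffer only mildly. The forecaster reasoned that H1-C8, H4-O6 and the boron-nitrogen multiple bond would outweigh the bonds lost, so the step should be clearly favourable overall. It reasoned that conjugation of the ring with the ketone would reduce the gain, while the fluorines should push the other way.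

What has to be known next is the height of the climb and the starting point of its count. Energies are given in electronic energy at ωB97M-V/def2-TZVP//B3LYP-D3(BJ)/def2-SVP in the gas phase, unless something else is named, and a barrier is counted from the separated molecules. For this saddle point the calculation gives a barrier in electronic energy above the separated molecules at ωB97M-V/def2-TZVP//B3LYP-D3(BJ)/def2-SVP in the gas phase that comes to 7.4 kcal/mol. The blind forecast of 23.0 kcal/mol for the barrier in electronic energy above the separated molecules at ωB97M-V/def2-TZVP//B3LYP-D3(BJ)/def2-SVP in the gas phase came out 15.6 kcal/mol too high.

Is that number tied to its starting point? The two partners can also form a complex, which offers a second zero. Here the same saddle point has a barrier in electronic energy above the complex of the two partners at ωB97M-V/def2-TZVP//B3LYP-D3(BJ)/def2-SVP in the gas phase that comes to 17.0 kcal/mol. How far apart do the two zeros lie? Counted from the complex of the two partners the barrier in electronic energy at B3LYP-D3(BJ)/def2-SVP in the gas phase is 11.7 kcal/mol higher than counted from the separated molecules. One caution: in a basis of this size each partner borrows the other's basis functions once the two are close, which lowers the complex and the transition state by a few kcal/mol against the separated molecules (basis-set superposition).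

And is the height tied to the method? Keep the geometries and change only the method. On the geometries optimised at B3LYP-D3(BJ)/def2-SVP, the saddle point's and those of the minima on both sides, the barrier in electronic energy above the separated molecules in the gas phase comes to 2.1 kcal/mol at B3LYP-D3(BJ)/def2-SVP, 5.3 kcal/mol at B3LYP-D3(BJ)/def2-TZVP, 5.5 kcal/mol at M06-2X/def2-TZVP, 5.7 kcal/mol at ωB97X-D/6-311+G(d,p) and 7.4 kcal/mol at ωB97M-V/def2-TZVP. What does each change do against the starting method? Set against B3LYP-D3(BJ)/def2-SVP, B3LYP-D3(BJ)/def2-TZVP//B3LYP-D3(BJ)/def2-SVP raises the barrier, counted from the separated molecules, by 3.2 kcal/mol, both in electronic energy in the gas phase. By the same comparison, set against B3LYP-D3(BJ)/def2-SVP, M06-2X/def2-TZVP//B3LYP-D3(BJ)/def2-SVP raises the barrier, counted from the separated molecules, by 3.4 kcal/mol, both in electronic energy in the gas phase, and set against B3LYP-D3(BJ)/def2-SVP, ωB97X-D/6-311+G(d,p)//B3LYP-D3(BJ)/def2-SVP raises the barrier, counted from the separated molecules, by 3.6 kcal/mol, both in electronic energy in the gas phase.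

Where does the step lead? The calculation finds a reaction energy of -15.0 kcal/mol in electronic energy between the minima at the two ends of the path at ωB97M-V/def2-TZVP//B3LYP-D3(BJ)/def2-SVP in the gas phase. Beside it stands a reaction energy of -11.9 kcal/mol in electronic energy between the minima at the two ends of the path at B3LYP-D3(BJ)/def2-SVP in the gas phase. The third figure is a reaction energy of -19.7 kcal/mol in electronic energy between the separate, relaxed molecules of the two sides at ωB97M-V/def2-TZVP//B3LYP-D3(BJ)/def2-SVP in the gas phase. On where the step ends: the blind forecast of -15.0 kcal/mol for the reaction energy in electronic energy between the separate, relaxed molecules of the two sides at ωB97M-V/def2-TZVP//B3LYP-D3(BJ)/def2-SVP in the gas phase came out 4.7 kcal/mol too high.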